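`[Pd+:1]([c:2]1cc(c2c([n+]1[O-])CCCCCC2)C(O)=O)(<-[OH:4][B-:3]([c:6]1ccc(F)cc1)(O)O)<-[P:5](c1c(-c2ccccc2)cccc1)(C(C)(C)C)C(C)(C)C`

A: Begin with the bond that forms at Pd1 and the bond that breaks at B3, both in this one step: `[Pd+:1]([c:2]1cc(c2c([n+]1[O-])CCCCCC2)C(O)=O)(<-[OH:4][B-:3]([c:6]1ccc(F)cc1)(O)O)<-[P:5](c1c(-c2ccccc2)cccc1)(C(C)(C)C)C(C)(C)C>>[Pd:1]([c:2]1[n+]([O-])c2CCCCCCc2c(c1)C(O)=O)(<-[OH:4][B:3](O)O)(<-[P:5](C(C)(C)C)(c1c(-c2ccccc2)cccc1)C(C)(C)C)[c:6]1ccc(F)cc1`

B: C6 leaves B3 for Pd1.

A: The step is an aryl transfer from boron to palladium (a transmetalation).

B: Reading the start, Pd1 carries a positive charge and holds C2 of a pyridine ring. That ring has an oxide on its nitrogen beside C2, a carboxylic acid group further round, and a ring of methylene groups fused on. B3 carries a negative charge and holds the fluorophenyl group through C6, along with three hydroxyl groups. One of those, O4, gives both electrons to Pd1.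

A: Which donor fills the last site on Pd1?

B: The phosphine is biphenylyl di-tert-butylphosphine, bound through P5.

A: Does the fluorophenyl group touch Pd1 before the step begins?

B: The drawing leaves it out, but C6 bridges B3 and Pd1 from the start.

A: Where do the shapes and energies come from?

B: The neural network potential OrbMol v2 supplied both geometries and energies.

A: What happens along the bridge?

B: At the top of the barrier Pd1-C6 is 2.15 Å; it is 2.33 Å in the starting form and 2.03 Å in the final form. C6-B3 is 1.65 Å in the starting form and 2.00 Å at the top of the barrier.

A: And along the oxygen link?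

B: Pd1-O4 is 2.11 Å in the starting form and 2.14 Å at the top of the barrier. B3-O4 is 1.55 Å in the starting form, 1.47 Å at the top of the barrier and 1.39 Å in the final form.

A: What does the boron centre look like on the way?

B: The total of the angles between the oxygens at B3 reads 342° at the top of the barrier, against 329° in the starting form and 360° in the final form. In the final drawing B3 keeps its three hydroxyl groups, and Pd1 holds C2, C6, O4 and P5.

A: How are the groups arranged around Pd1?

B: At the top of the barrier C6 stands opposite P5, and O4 opposite C2. The angle C6-Pd1-O4 runs from 70° through 81° at the top of the barrier to 90°.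

A: What reference stands behind the calculation?

B: The potential approximates ωB97M-V/def2-TZVPD.

A: And the energies?

B: Gas-phase electronic energy is meant, measured from the starting minimum. The forward step needs an 11.2 kcal/mol barrier. The path began from a single starting conformer. The step ends 1.8 kcal/mol below its start. That leaves 13.0 kcal/mol for the reverse step. Only this step of the coupling was computed, starting from the bound boronate.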